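The groups on the reacting atoms can be read off the reaction as drawn: `CO[C:6](=O)[C@:1]1(C)[CH:8]=[CH:7][C:9](c2cccnc2)=[CH:2]1>>CO[C:6](=O)[C@@H:2]1[C:1](C)=[CH:8][CH:7]=[C:9]1c1cccnc1`. As drawn, from left to right, this step is a [1,5]-sigmatropic shift of an acyl group around a cyclopentadiene ring.

What sits on C1? This ring carbon bears four carbon neighbours and no hydrogen: a methyl group, the ester group, and the ring atoms C8 and C2. The ester group is a methoxycarbonyl group, and its carbonyl carbon is C6. C1 is the one saturated carbon of the five-membered ring in the reactant, and it is a stereocentre.

What sits on the atoms around it? C2 bears one hydrogen, is joined to C1 and carries a double bond to C9. C9 bears a pyridine ring, attached through the carbon next but one to the ring nitrogen. C9 is also joined to C7. C7 and C8 each bear one hydrogen and share the second double bond of the ring, and C8 is joined to C1.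

Which bonds to the ester group change? C6-C1 breaks. C6-C2 forms. The group stays whole and stays bound through C6, and its two oxygen atoms are spectators in the drawn change.

Which ring bonds change with them? C7-C8 drops to a single bond, and C2-C9 drops to a single bond. C1-C8 rises to a double bond, and C9-C7 rises to a double bond.

What is new in the product? The saturated ring carbon is now C2, a stereocentre bearing the ester group and its one hydrogen. C1 now bears only the methyl group outside the ring, as a carbon of a double bond. The product is an isomer of the reactant.

B3LYP-D3(BJ)/def2-SVP for energies, geometries and harmonic frequencies alike, an ideal gas at 298.15 K and 1 atm; in this class one molecule passes through the saddle point, and barriers count from the reactant at its lowest located minimum. The Gibbs free energy of activation is the electronic barrier plus the changes in zero-point energy and thermal enthalpy, plus the entropy term, which is minus the temperature times the change in entropy. The barrier goes from 26.6 kcal/mol in electronic energy to 26.4 kcal/mol in free energy: by -0.2 kcal/mol. In the 145 reactions counted for this class the median correction is -0.6 kcal/mol, four in five from -1.4 kcal/mol to +0.1 kcal/mol; here it lies inside that range. A margin of 0.8 kcal/mol around the electronic barrier less 0.6 kcal/mol took in at least four in five of these reactions: keep it for a further reaction. 26.6 kcal/mol less 0.6 kcal/mol leaves 26.0 kcal/mol; computed: 26.4 kcal/mol; the gap, 0.4 kcal/mol, lies inside the margin.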